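The bonds that have to break in `COC(=O)[C:4]1=[C:3](C(F)F)[CH2:8][S:7](=O)(=O)[CH2:9]1>>COC(=O)[C:4]([C:3](C(F)F)=[CH2:8])=[CH2:9].O=[S:7]=O` are C8-S7 and C9-S7; their cleavage takes the sulfur atom S7 out of the ring, and it departs with its two oxygens as a molecule of sulfur dioxide. The reactant is a cyclic sulfone with a five-membered ring, in which S7 is flanked by the methylene carbons C8 and C9. C8 is joined to C3 and C9 to C4, and C3 and C4 are the two carbons of the ring double bond. C3 bears a difluoromethyl group, and C4 bears a methoxycarbonyl group, an ester whose carbonyl carbon stands directly on the ring. The two methylene carbons bear hydrogens alone. In the same step C8-C3 rises to a double bond and C4-C9 rises to a double bond, and C3-C4 drops to a single bond. The new organic molecule is an open-chain diene with terminal methylene ends at C8 and C9.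

We have computed 32 reactions of this reaction's class ourselves and counted them into a card (a summary in numbers, counted over reactions of one class); as drawn, each of them is a cheletropic loss of sulfur dioxide from a 3-sulfolene to a diene; all of them start from a 3,4-disubstituted 3-sulfolene with a methoxy, methoxycarbonyl, phenyl or trifluoromethyl group on a double-bond carbon of the ring; their size: 14 to 20 non-hydrogen atoms in all. From member to member of the card the group on the other double-bond carbon changes. At ωB97M-V/def2-TZVP//B3LYP-D3(BJ)/def2-SVP in the gas phase, all energies are electronic; a barrier counts from the minimum at the reactant end of the path. 33.7 kcal/mol is the card's median barrier, and 33.2 kcal/mol to 35.6 kcal/mol holds eight of ten of its barriers. With each member left out in turn, the median of the others misses its barrier by 1.3 kcal/mol on the mean and comes within two kcal/mol for 81% of them. The estimate for this reaction is 33.6 kcal/mol: the median of the members beside it. This reaction's calculated barrier is 35.7 kcal/mol. Of the card's barriers eight in ten fill a range, and this one lies at its upper edge, within 0.1 kcal/mol of that end. The estimate stands 2.1 kcal/mol too low, which is larger than the 1.3 kcal/mol that the card errs by on the mean. For the two breaking bonds the card keeps two counts: one of the shorter and one of the longer in each reaction; at the saddle point, for the shorter breaking bond (C9-S7 here) the card's middle eight tenths run from 2.09 Å to 2.30 Å, the card's estimate is 2.22 Å, the calculated length 2.25 Å; for the longer breaking bond (C8-S7 here) the card's middle eight tenths run from 2.35 Å to 2.45 Å, the card's estimate is 2.40 Å, the calculated length 2.41 Å.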